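`CC(C)(C)[CH:2]=[C:3]=O.CC(C)=[C:6]=[O:7]`

Two bonds have to be made, C2-C6 and C3-O7, between the two molecules of this reaction: `CC(C)(C)[CH:2]=[C:3]=O.CC(C)=[C:6]=[O:7]>>CC(C)=[C:6]1[C@@H:2](C(C)(C)C)[C:3](=O)[O:7]1`. The step drawn here, read from left to right, is a [2+2] cycloaddition of two ketenes to a 4-alkylidene beta-lactone (the diketene type).

On the left stand two ketenes. In the one with the tert-butyl group, C2 carries that group and a hydrogen, and it is double-bonded to C3, the central carbon, which has its own double bond to oxygen. In the other, C6 is the central carbon, double-bonded to O7 and to a carbon bearing two methyl groups. On the right stands one molecule, built on a four-membered ring of three carbons and one oxygen. The new C2-C6 bond joins the substituted end of the tert-butyl ketene to the central carbon of its partner. The new C3-O7 bond joins the central carbon of the tert-butyl ketene to the oxygen of its partner. Neither old bond between these atoms is lost outright: C2-C3 drops to a single bond, and C6-O7 drops to a single bond. In the product, C2 is a stereocentre with a defined configuration as drawn. C3 is a carbonyl carbon in the ring, and C6 has its carbon-carbon double bond outside the ring.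

The geometries come from B3LYP-D3(BJ)/def2-SVP and stay the same at both levels; all energies are electronic energies in the gas phase; a reaction energy is the difference between the separate, relaxed molecules of the two sides. The reaction energy of this step is -34.7 kcal/mol at B3LYP-D3(BJ)/def2-SVP, -27.5 kcal/mol at B3LYP-D3(BJ)/def2-TZVP, a shift of +7.2 kcal/mol. Among the 134 steps counted for this class, the same change of level shifts the reaction energy by +6.4 kcal/mol in the median, by +5.9 kcal/mol to +7.2 kcal/mol in eight of ten; among those counted, this step lies at the upper end of that span. With a further step of this class in hand, its reaction energy at B3LYP-D3(BJ)/def2-SVP plus 6.4 kcal/mol stands for the one at B3LYP-D3(BJ)/def2-TZVP; the margin is 0.8 kcal/mol, that span's farthest reach from its median; that margin is on the change of level alone. This step by the rule: -34.7 kcal/mol plus 6.4 kcal/mol comes to -28.3 kcal/mol, against -27.5 kcal/mol at B3LYP-D3(BJ)/def2-TZVP, a gap of 0.8 kcal/mol, inside the margin. On the same geometries the more reliable ωB97M-V/def2-TZVP gives this step a reaction energy of -35.2 kcal/mol.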